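Which bonds change in `COC[C:3](COC)=[C:9]=O.C[C:7]#[CH:4]>>COC[C:3]1(COC)[C:9](=O)[CH:4]=[C:7]1C`, between which labelled atoms, and what barrier does the step have? C3, the outer carbon of the ketene's cumulated chain, carries two identical methoxymethyl groups and no hydrogen; each group joins C3 through a methylene carbon, and that methylene bears a methoxy oxygen. C9, the central carbon of the chain, has C3 and the oxygen as its two neighbours, with a double bond to each. The alkyne is propyne: C7 bears a methyl group, C4 bears a hydrogen, and a triple bond joins them. As drawn, from left to right, this step is a [2+2] cycloaddition of a ketene with an alkyne to a cyclobutenone.

The ketene supplies the adjacent pair C3 and C9, and the alkyne supplies the adjacent pair C7 and C4. Two bonds form. C3-C7 joins the carbon of the ketene that carries the methoxymethyl groups to the carbon of the alkyne that carries the methyl group. C9-C4 joins the central carbon of the ketene to the carbon of the alkyne that carries the hydrogen. C3-C9 drops to a single bond. C4-C7, a triple bond in the alkyne, is a double bond in the product. The carbon-oxygen double bond at C9 is drawn the same on both sides, and the methoxymethyl groups and the methyl group stand outside these changes. Nothing on the drawing breaks, and every atom of both molecules appears in the one product.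

What is new in the product is a four-membered carbon ring, running C3, C9, C4, C7 and back to C3. C3 is now a ring carbon with four carbon neighbours, both methoxymethyl groups among them. C9 is a ring ketone carbon. C4 and C7 make up the ring's alkene, with the hydrogen on C4 and the methyl group on C7.

In this class two molecules meet at the saddle point; level, geometries and harmonic frequencies: B3LYP-D3(BJ)/def2-SVP; ideal gases, 298.15 K, 1 atm each; barriers count from the separated molecules. Added here are the changes in zero-point energy and thermal enthalpy and the entropy term, which is minus the temperature times the change in entropy. This reaction's barrier: 20.4 kcal/mol in electronic energy, 33.5 kcal/mol in free energy; the correction is +13.1 kcal/mol. Two molecules become one unit at the saddle point, so free motion turns into vibration: the entropy term alone comes to +13.1 kcal/mol. Four in five of 70 counted reactions of the class show a correction from +10.2 kcal/mol to +13.6 kcal/mol, median +11.9 kcal/mol; here it lies inside that range. For a further reaction of the class: its electronic barrier plus 11.9 kcal/mol, margin 1.7 kcal/mol: enough in at least four of five counted reactions. For this reaction the sum is 32.3 kcal/mol, the computed barrier 33.5 kcal/mol: a gap of 1.2 kcal/mol, inside the margin.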